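`C[N+:3]([B-:9](F)(F)[CH2:7][C:8](c1ccc(F)cc1)=[CH2:1])=[CH2:6]`

The question: what numbers can stand as the barrier of one step, and what does each of them count?

The bond to make is C1-C6 and the bond to break is C7-B9, in `C[N+:3]([B-:9](F)(F)[CH2:7][C:8](c1ccc(F)cc1)=[CH2:1])=[CH2:6]>>C[N:3]([B:9](F)F)[CH2:6][CH2:1][C:8](c1ccc(F)cc1)=[CH2:7]`. As drawn, from left to right, this step is a transfer of the allyl group from boron to the imine carbon within the adduct of an allylborane with an imine, over a ring of six, giving an aminoborane. In the reactant, B9 carries two fluorines and a formal negative charge and is bonded to N3 and to C7, while N3 carries a methyl group, a formal positive charge and a double bond to C6. C7 is joined to C8, which bears the fluorophenyl ring and a double bond to C1. C1 and C6 are thus the two ends of the chain C1, C8, C7, B9, N3, C6. In the same step, C8-C7 rises to a double bond, while C1-C8 and N3-C6 each drop to a single bond. At the transition state the reacting atoms form a ring of six atoms, in the chair form.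

How high does the saddle point stand above the reactant? How does that height move from one kind of energy to the next, and from one level of theory to the next? Where does the step end?

For the energies, unless the sentence names something else, read every energy as electronic energy at ωB97M-V/def2-TZVP on geometries from B3LYP-D3(BJ)/def2-SVP in the gas phase and every barrier as measured from the reactant at its lowest located minimum. On that footing the step has a barrier that comes to 6.5 kcal/mol above the reactant at its lowest located minimum, in electronic energy at ωB97M-V/def2-TZVP//B3LYP-D3(BJ)/def2-SVP in the gas phase.

Zero-point energy is the vibrational energy that a molecule keeps even in its lowest state. With that term the calculation arrives at a barrier that comes to 6.7 kcal/mol above the reactant at its lowest located minimum, in electronic energy with zero-point energy at ωB97M-V/def2-TZVP//B3LYP-D3(BJ)/def2-SVP in the gas phase. Enthalpy gives a barrier that comes to 6.0 kcal/mol above the reactant at its lowest located minimum, in enthalpy at ωB97M-V/def2-TZVP//B3LYP-D3(BJ)/def2-SVP in the gas phase. Free energy gives a barrier that comes to 8.0 kcal/mol above the reactant at its lowest located minimum, in free energy (harmonic, 1 atm) at ωB97M-V/def2-TZVP//B3LYP-D3(BJ)/def2-SVP in the gas phase. The shift can also be stated on the geometry's own level: at B3LYP-D3(BJ)/def2-SVP in the gas phase, free energy (harmonic, 1 atm) in place of electronic energy raises the barrier, counted from the reactant at its lowest located minimum, by 1.5 kcal/mol. A separate treatment of the low modes gives a barrier that comes to 7.6 kcal/mol above the reactant at its lowest located minimum, in free energy (low modes after Grimme, 1 atm) at ωB97M-V/def2-TZVP//B3LYP-D3(BJ)/def2-SVP in the gas phase. The standard state comes next, and the harmonic treatment gives a barrier that comes to 8.0 kcal/mol above the reactant at its lowest located minimum, in free energy (harmonic, 1 M) at ωB97M-V/def2-TZVP//B3LYP-D3(BJ)/def2-SVP in the gas phase. The treatment of the low modes, on that same standard state, gives a barrier that comes to 7.6 kcal/mol above the reactant at its lowest located minimum, in free energy (low modes after Grimme, 1 M) at ωB97M-V/def2-TZVP//B3LYP-D3(BJ)/def2-SVP in the gas phase.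

Now the level of theory. Level after level on the same structures (the saddle point and the minima on both sides, from B3LYP-D3(BJ)/def2-SVP), the barrier in electronic energy above the reactant at its lowest located minimum in the gas phase reads 3.2 kcal/mol at B3LYP-D3(BJ)/def2-SVP, 4.4 kcal/mol at M06-2X/6-31G(d), 6.2 kcal/mol at ωB97X-D/6-311+G(d,p) and 6.5 kcal/mol at ωB97M-V/def2-TZVP. Two of those levels can also be set directly against the level that produced the geometries. With B3LYP-D3(BJ)/def2-SVP as the reference, M06-2X/6-31G(d)//B3LYP-D3(BJ)/def2-SVP gives a barrier, counted from the reactant at its lowest located minimum, that is 1.2 kcal/mol higher, in electronic energy in the gas phase. Likewise, with B3LYP-D3(BJ)/def2-SVP as the reference, ωB97X-D/6-311+G(d,p)//B3LYP-D3(BJ)/def2-SVP gives a barrier, counted from the reactant at its lowest located minimum, that is 3.0 kcal/mol higher, in electronic energy in the gas phase.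

The step ends at `[CH2:7]=[C:8]([CH2:1][CH2:6][N:3](C)[B:9](F)F)c1ccc(F)cc1`, with the formal charges on N3 and B9 gone. The step shows a reaction energy of -23.4 kcal/mol between the minima at the two ends of the path, in electronic energy at B3LYP-D3(BJ)/def2-SVP in the gas phase. The step has a reaction energy of -24.9 kcal/mol between the minima at the two ends of the path, in electronic energy at ωB97M-V/def2-TZVP//B3LYP-D3(BJ)/def2-SVP in the gas phase.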